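Student: Bond by bond, what happens in `C1CC(/[CH:6]=[CH:5]/[CH2:4][N:1]=[N+:2]=[N-:8])C1>>C1CC([C@H:6]([N:8]=[N+:2]=[N-:1])[CH:5]=[CH2:4])C1`?

Tutor: Start with the labels. N8-C6 forms and N1-C4 breaks. In the same step, C4-C5 rises to a double bond and C5-C6 drops to a single bond. As drawn, from left to right, this step is a [3,3]-sigmatropic shift of an allylic azide (Winstein rearrangement).

Now look at what sits around these atoms. The azide chain runs N1, N2, N8, and in the reactant only N1 is tied to carbon. The substituent on the alkene is a ring of four carbons. It stands on C6, whereas C4 is a methylene end.

That leaves several open questions. How long are N8-C6 and N1-C4 at the saddle point, and how far has each come? What is happening along the nitrogen chain? Where does charge move? How high is the barrier, and where does the step end?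

The saddle point, which has a single imaginary frequency of 303i cm-1, shows lengths of 2.13 Å for N8-C6 and 2.14 Å for N1-C4 at the transition state. To judge how far each bond has come, we need a measure: the charges are IAO charges and the bond orders are of Wiberg's kind, in the IAO basis, at B3LYP-D3(BJ)/def2-SVP. The transition state carries an N8-C6 bond order of 0.34 at the transition state and an N1-C4 bond order of 0.34. Measured against each bond's whole change, N8-C6 stands at 36% of its change in bond order and N1-C4 stands at 64% of its change in bond order. Put side by side, at the transition state, N1-C4 is further along than N8-C6. On average the two forming and breaking bonds stand at 50% of their change in bond order at the transition state, and the saddle point is central. Along the path the bonds change in one stage.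

The nitrogen chain at that point has an N8-N2 bond order of 1.90 at the transition state and an N2-N1 bond order of 1.91.

For the charges, take the two atoms of the new bond. The calculation has N8 with a charge of -0.20 e at the reactant end of the path and N8 with a charge of -0.32 e at the transition state. Its partner shows C6 with a charge of -0.12 e at the reactant end of the path and C6 with a charge of -0.02 e at the transition state.

Now the height of the pass. Barriers are counted from the minimum at the reactant end of the path; unless something else is named they are given in electronic energy, in the gas phase, at PBE0-D3(BJ)/def2-TZVP//B3LYP-D3(BJ)/def2-SVP. The calculation gives a barrier in electronic energy above the minimum at the reactant end of the path at PBE0-D3(BJ)/def2-TZVP//B3LYP-D3(BJ)/def2-SVP in the gas phase that comes to 24.8 kcal/mol. The step ends with a reaction energy in electronic energy between the minima at the two ends of the path at PBE0-D3(BJ)/def2-TZVP//B3LYP-D3(BJ)/def2-SVP in the gas phase that comes to 0.8 kcal/mol.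

What happens with a continuum around the molecule? Going from the gas phase to the SMD (solvation model based on density) continuum model of acetonitrile at B3LYP-D3(BJ)/def2-SVP, in electronic energy, lowers the barrier, counted from the reactant at its lowest located minimum, by 2.1 kcal/mol.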